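`COC[N+:6](=[CH2:8])[CH-:7]/[C:5](C)=[C:10](/C)[CH3:1]`

Where does H1 stand when this step reaches its transition state? I write the step down: `COC[N+:6](=[CH2:8])[CH-:7]/[C:5](C)=[C:10](/C)[CH3:1]>>COC[N:6]([CH3:8])/[CH:7]=[C:5](/C)[C:10](C)=[CH2:1]`. As drawn, from left to right, this step is a [1,6] shift of hydrogen from a methyl group, cis to the dipole on the far carbon of the vinyl group, to the methylene end of a vinyl azomethine ylide, giving an N-methyl-1-aminodiene.

I read the left side. N6 carries the positive charge and a double bond to the methylene carbon C8. N6 also carries a methoxymethyl group. C7 carries the negative charge and one hydrogen. C7 is joined to C5. C5 has a methyl group and a double bond to C10. C10 has two methyl groups. One of them is C1, and H1 sits on it.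

Now the right side. C8 has become a methyl group on N6. C1 has become a methylene end. Both formal charges are gone. One bond forms: H1-C8. One bond breaks: H1-C1. H1 has to cross between the two ends of the chain C1, C10, C5, C7, N6, C8. The double bonds move as well. C1-C10 rises to a double bond. C5-C7 rises to a double bond. C10-C5 drops to a single bond. N6-C8 drops to a single bond.

How far is H1 from each carbon? I begin with H1-C1 at 1.12 Å at the reactant end of the path. The saddle point shows H1-C8 at 1.56 Å and H1-C1 at 1.25 Å at the transition state. The other end of the path has H1-C8 at 1.11 Å at the product end of the path.

How far has each bond come? For that I use bond orders: charges are IAO charges and bond orders are Wiberg bond orders in the IAO basis, at B3LYP-D3(BJ)/def2-SVP. I take the new bond: H1-C8 has made 30% of its change in bond order at the transition state. Now the old one: H1-C1 has made 31% of its change in bond order. I put the two side by side: at the transition state, H1-C1 and H1-C8 are about equally far along.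

I turn to the skeleton. C1-C10 and C5-C7 are the pair drawn double in the product. The saddle point has a bond order of 1.25 for C1-C10 at the transition state and a bond order of 1.37 for C5-C7. C10-C5 and N6-C8 are the pair drawn single in the product. Here I read a bond order of 1.43 for C10-C5 at the transition state and a bond order of 1.23 for N6-C8.

What charge does H1 carry? I set a charge of 0.13 e on H1 at the reactant end of the path beside a charge of 0.13 e on H1 at the transition state.

Where does the saddle point sit between the two ends? This is an early transition state. Is there any pause along the way? The path runs in one stage.

Now the climb. How high is it? The level is ωB97M-V/def2-TZVP//B3LYP-D3(BJ)/def2-SVP in the gas phase, the energies are given in free energy (low modes after Grimme, 1 atm) and a barrier is counted from the reactant at its lowest located minimum, unless something else is named. The step costs a barrier of 5.1 kcal/mol at ωB97M-V/def2-TZVP//B3LYP-D3(BJ)/def2-SVP in the gas phase, in free energy (low modes after Grimme, 1 atm), above the reactant at its lowest located minimum. And where does it end? The step closes with a reaction energy of -27.7 kcal/mol at ωB97M-V/def2-TZVP//B3LYP-D3(BJ)/def2-SVP in the gas phase, in free energy (low modes after Grimme, 1 atm), between the reactant and the product, each at its lowest located minimum.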